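Look at the drawing: `O=C(NCCC1CC1)c1sc(-n2c(=O)cc(OC[CH:5]=[CH2:8])[c:3]c2)nc1C>>Cc1c(C(=O)NCCC2CC2)sc(n1)-n1c(=O)cc2OC[CH:5][CH2:8][c:3]2c1`. C3 is a carbon of the pyridone ring, drawn with no hydrogen on it. What sits beside it? On one side you find a ring carbon carrying the allyloxy oxygen, and on the other a ring carbon bonded to the ring nitrogen. Go out along the chain from that oxygen and you meet a methylene group, then C5, then the terminal methylene carbon C8. C5 and C8 make up the alkene. Which bonds change? C8-C3 forms, and C8-C5 turns into a single bond. In the product, C5 is drawn as the radical carbon.

The step is an attack of an aryl radical on an allyl group that makes a six-membered ring.

What would you expect from the structures alone? The forecaster reasoned that a sigma radical at C3 should be very reactive and poorly stabilized. It expected addition to an unactivated alkene to have a small intrinsic barrier. The forecaster thought the short link would make the approach of C3 to C8 cost somewhat more. It expected the frozen rotations of the allyloxy chain to add to the free energy. The transition state should be early, so the forming bond C8-C3 should stay long. The forecaster expected the ring constraint to pull that bond in slightly.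

How long are the two bonds at the transition state? The computed structure has C8-C3 measuring 2.35 Å in the transition state and a C8-C5 distance of 1.34 Å in the transition state. The guess of 2.30 Å for C8-C3 proved 0.05 Å too short. Now look at the pictures on either side. The alkene shows a C8-C5 distance of 1.32 Å in the path's first minimum. The closed ring shows C8-C3 at 1.51 Å at the end of the path and a C8-C5 distance of 1.48 Å at the path's end.

Now the energies: counting starts at the path's first minimum, in gas-phase free energy (1 atm, 298 K, low modes after Grimme). Both geometries and energies are those of OrbMol v2 (a neural network potential). How high is the step? The computation shows a barrier that comes to 5.1 kcal/mol. The blind guess of 8.5 kcal/mol for the barrier lay 3.4 kcal/mol too high. And where does the step end? You arrive at a -39.1 kcal/mol reaction energy between the minima at either end. The path started from a single starting conformer. The potential mimics ωB97M-V/def2-TZVPD.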